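On the reacting atoms of `C[C:3]1=[CH:8][CH2:7][CH:5]=[C:10](c2cc(F)cc(F)c2)[CH2:6]1` sit hydrogens alone: C6 and C7 are the two methylene carbons of the ring, and neither bears any other group. The groups stand next to them. C6 has C3 on one side, which carries a methyl group, and C10 on the other, which carries a phenyl group with fluorine at both meta positions; C7 has C8 and C5 as neighbours, each of which carries one hydrogen. With the labels in place the reaction is `C[C:3]1=[CH:8][CH2:7][CH:5]=[C:10](c2cc(F)cc(F)c2)[CH2:6]1>>C[c:3]1[cH:8][cH:7][cH:5][c:10](-c2cc(F)cc(F)c2)[cH:6]1.[H][H]`. The step drawn here, read from left to right, is a loss of dihydrogen from a cyclohexa-1,4-diene to an arene.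

The reactant is a six-membered carbon ring. Across this ring, C6 and C7 stand opposite each other. At the hydrogens, H7-C7 breaks, C6-H6 breaks and H7-H6 forms, one atom of the new dihydrogen coming from each of the two carbons. Each of C6 and C7 carries two hydrogens in the diene and one in the arene. Within the ring, C7-C8, C7-C5, C3-C6 and C6-C10 are single in the diene and gain double-bond character in the arene, whereas C8-C3 and C10-C5 are double in the diene and ring bonds of the arene. In the arene `C[c:3]1[cH:8][cH:7][cH:5][c:10](-c2cc(F)cc(F)c2)[cH:6]1`, C3 and C10 stand meta to each other across C6. Both sides of the drawing are neutral, with no formal charge on any atom.

All barriers rest on electronic energies from B3LYP-D3(BJ)/def2-SVP; the zero of every barrier is the reactant at its lowest located minimum; the geometries are those optimised in the gas phase, and a solvent model enters by single-point energies on them. The barrier of this step is 46.5 kcal/mol in the gas phase, 46.2 kcal/mol in a conductor-like polarizable continuum model of acetonitrile; that makes a shift of -0.3 kcal/mol. With 117 steps of this class counted, the same change of medium shifts the barrier by -0.3 kcal/mol in the median, and by -0.5 kcal/mol to -0.1 kcal/mol in eight of ten; this step is one of the counted; it lies within that span. When a further step of the class is taken up, its barrier in the gas phase less 0.3 kcal/mol stands for the one in the conductor-like model of acetonitrile, in most cases within 0.2 kcal/mol (so far does the span reach from its median); the margin speaks of the shift alone and leaves open whether the continuum model is right; more than half of the median shift is margin here (0.2 kcal/mol of 0.3 kcal/mol): the direction carries to a further step, the size much less so. For the step at hand, 46.5 kcal/mol less 0.3 kcal/mol gives 46.2 kcal/mol, the very value computed in the conductor-like model of acetonitrile, to the tenth; with nothing taken off the gap would be 0.3 kcal/mol.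

How often such an estimate holds was counted on some computed cases of the class; for further cases it may hold less often.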